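What does the barrier of this step amount to, and how does that number shift with its starting point, its level and its medium?

The step is drawn as `c1ccc([N-:3][N+:5]#[CH:1])cc1.C[C:8]#[C:7]C(F)(F)F>>C[c:8]1[cH:1][n:5][n:3](-c2ccccc2)[c:7]1C(F)(F)F`. In the nitrile imine `[CH:1]#[N+:5][N-:3]c1ccccc1`, a phenyl group sits on N3, N5 stands between N3 and C1, and C1 carries a single hydrogen. The alkyne `C[C:8]#[C:7]C(F)(F)F` has a trifluoromethyl group on C7 and a methyl group on C8. The step drawn here, read from left to right, is a 1,3-dipolar cycloaddition of a nitrile imine to an alkyne. The bonds C1-C8 and N3-C7 form, and the reacting atoms close a ring of five atoms at the transition state.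

The forecaster reasoned that the nitrile imine was a high-energy dipole and that the trifluoromethyl group would narrow the frontier gap. The barrier should therefore be low. The forecaster expected a very large negative reaction energy, since an alkyne pi bond and the high-energy pi system of the dipole would be traded for two new bonds and a pyrazole ring.

Now the count itself. Here the level is ωB97M-V/def2-TZVP//B3LYP-D3(BJ)/def2-SVP in the gas phase, energies are told in electronic energy and a barrier is measured from the separated molecules, save where something else is named. The calculation finds a barrier that comes to 8.0 kcal/mol above the separated molecules, in electronic energy at ωB97M-V/def2-TZVP//B3LYP-D3(BJ)/def2-SVP in the gas phase. The blind forecast of 10.0 kcal/mol for the barrier in electronic energy above the separated molecules at ωB97M-V/def2-TZVP//B3LYP-D3(BJ)/def2-SVP in the gas phase turned out 2.0 kcal/mol too high, which counts as a hit.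

The other starting point is the complex of the two partners. From there the same saddle point shows a barrier that comes to 11.4 kcal/mol above the complex of the two partners, in electronic energy at ωB97M-V/def2-TZVP//B3LYP-D3(BJ)/def2-SVP in the gas phase. The two zeros can also be compared at the level of the geometries. Counted from the complex of the two partners the barrier in electronic energy at B3LYP-D3(BJ)/def2-SVP in the gas phase is 5.5 kcal/mol higher than counted from the separated molecules. The depth of the complex is no sharp number here: in a double-zeta basis close partners borrow each other's basis functions, and that lowers both the complex and the transition state by a few kcal/mol against the separated molecules.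

The level of theory comes next, with the geometries left unchanged. On the geometries optimised at B3LYP-D3(BJ)/def2-SVP, the saddle point's and those of the minima on both sides, the barrier in electronic energy above the separated molecules in the gas phase comes to 3.9 kcal/mol at B3LYP-D3(BJ)/def2-SVP, 2.0 kcal/mol at B3LYP-D3(BJ)/6-31G(d), 5.4 kcal/mol at M06-2X/6-31G(d), 7.0 kcal/mol at ωB97X-D/def2-SVP and 8.0 kcal/mol at ωB97M-V/def2-TZVP. Each of these can also be set against the level of the geometries. Taking the same basis family aside, going from B3LYP-D3(BJ)/def2-SVP to B3LYP-D3(BJ)/6-31G(d)//B3LYP-D3(BJ)/def2-SVP, in electronic energy in the gas phase, lowers the barrier, counted from the separated molecules, by 1.9 kcal/mol. In the same comparison, going from B3LYP-D3(BJ)/def2-SVP to M06-2X/6-31G(d)//B3LYP-D3(BJ)/def2-SVP, in electronic energy in the gas phase, raises the barrier, counted from the separated molecules, by 1.5 kcal/mol. Likewise, going from B3LYP-D3(BJ)/def2-SVP to ωB97X-D/def2-SVP//B3LYP-D3(BJ)/def2-SVP, in electronic energy in the gas phase, raises the barrier, counted from the separated molecules, by 3.1 kcal/mol.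

Two solvents remain, each in two continuum models. The barrier, counted from the separated molecules, rises by 1.2 kcal/mol on the way from the gas phase into a conductor-like polarizable continuum model of acetonitrile, at B3LYP-D3(BJ)/def2-SVP, in electronic energy. With the second model, the barrier, counted from the separated molecules, moves by 0.6 kcal/mol on the way from the gas phase into the SMD (solvation model based on density) continuum model of acetonitrile, at B3LYP-D3(BJ)/def2-SVP, in electronic energy: the two values count as about the same. For the other solvent, the barrier, counted from the separated molecules, moves by 0.7 kcal/mol on the way from the gas phase into a conductor-like polarizable continuum model of toluene, at B3LYP-D3(BJ)/def2-SVP, in electronic energy: the two values count as about the same. With its second model, the barrier, counted from the separated molecules, moves by 0.6 kcal/mol on the way from the gas phase into the SMD (solvation model based on density) continuum model of toluene, at B3LYP-D3(BJ)/def2-SVP, in electronic energy: the two values count as about the same.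

That leaves the place where the step leads. The two sides show a -107.9 kcal/mol reaction energy between the separate, relaxed molecules of the two sides, in electronic energy at ωB97M-V/def2-TZVP//B3LYP-D3(BJ)/def2-SVP in the gas phase. The blind forecast of -78.0 kcal/mol for the reaction energy in electronic energy between the separate, relaxed molecules of the two sides at ωB97M-V/def2-TZVP//B3LYP-D3(BJ)/def2-SVP in the gas phase turned out 29.9 kcal/mol too high. The path itself shows a -104.4 kcal/mol reaction energy between the minima at the two ends of the path, in electronic energy at ωB97M-V/def2-TZVP//B3LYP-D3(BJ)/def2-SVP in the gas phase. The same path also shows a -100.7 kcal/mol reaction energy between the minima at the two ends of the path, in electronic energy at B3LYP-D3(BJ)/def2-SVP in the gas phase.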